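In `[CH:5]#[N+:1][NH-:4].C/[CH:6]=[CH:2]/CO>>C[C@@H:6]1[NH:4][N:1]=[CH:5][C@H:2]1CO`, the bonds to be made are C5-C2 and N4-C6. As drawn, from left to right, this step is a 1,3-dipolar cycloaddition of a nitrile imine to an alkene. The nitrile imine `[CH:5]#[N+:1][NH-:4]` is a chain of three heavy atoms: C5 bears one hydrogen and is triple-bonded to N1, which carries the formal positive charge, while N4, singly bonded to N1, bears one hydrogen and the formal negative charge. The alkene `C/[CH:6]=[CH:2]/CO` has a trans double bond between C2 and C6: C6 carries a methyl group and C2 a hydroxymethyl group. No bond breaks outright. C2-C6 drops to a single bond, and C5-N1, triple on the left, is a double bond on the right. The product `C[C@@H:6]1[NH:4][N:1]=[CH:5][C@H:2]1CO` is a neutral five-membered ring of C2, C5, N1, N4 and C6. C2 and C6 are its two stereocentres. The two levels differ in how the energy is computed, not in the structures: the geometries are those of B3LYP-D3(BJ)/def2-SVP; each reaction energy is taken between the separate, relaxed molecules of the two sides; all energies are electronic energies in the gas phase. This step's reaction energy is -57.1 kcal/mol at B3LYP/def2-SVP and -63.6 kcal/mol at B3LYP-D3(BJ)/def2-SVP; the shift is -6.5 kcal/mol. In this class, with 323 steps counted, the shift has its median at -7.1 kcal/mol; -9.2 kcal/mol to -5.6 kcal/mol holds eight of ten; this step is among those counted and lies inside that span. As to a further step of the class, the reaction energy at B3LYP-D3(BJ)/def2-SVP is estimated as the one at B3LYP/def2-SVP less 7.1 kcal/mol, allowing 2.1 kcal/mol (how far that span reaches from its median); such a margin covers the move from one level to the other and says nothing of the error left at the second. Worked on this step, -57.1 kcal/mol less 7.1 kcal/mol makes -64.2 kcal/mol; the calculation at B3LYP-D3(BJ)/def2-SVP has -63.6 kcal/mol; the two values lie 0.6 kcal/mol apart, inside the margin.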